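In `COCC[C:4]#[CH:2].C[S:6][OH:7]>>COCC[C:4](=[CH2:2])[S@:6](C)=[O:7]`, the bonds to make are C2-H7 and C4-S6, and the bond to break is O7-H7. As drawn, from left to right, this step is a syn addition of a sulfenic acid to an alkyne over five centres, giving the vinyl sulfoxide. Partner A is `[CH:2]#[C:4]CCOC`, which bears C2 and C4, and partner B is `C[S:6][OH:7]`, which bears H7, S6 and O7.

Start with the drawing. C2 is the terminal alkyne carbon and keeps its own hydrogen; C4 is the inner alkyne carbon and carries the two-carbon chain that ends in the methoxy group. S6 carries a methyl group and O7, and O7 stays on S6 in the product. H7 moves from O7 to C2, S6 goes onto C4, C2-C4 is drawn triple on the left and double on the right, and S6-O7 is drawn single on the left and double on the right. That leaves three things open. How far has each bond come at the saddle point? Does H7 leave O7 and arrive at C2 in one movement? Which partner gives electrons to the other?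

The optimised saddle point has lengths of 1.45 Å for C2-H7 and 2.37 Å for C4-S6 and 1.16 Å for O7-H7 at the transition state. The ends of the path give the scale: C2-H7 at 1.10 Å and C4-S6 at 1.84 Å at the product end of the path, and O7-H7 at 0.98 Å at the reactant end of the path. The charges are IAO charges and the bond orders are of Wiberg's kind, in the IAO basis, at B3LYP-D3(BJ)/def2-SVP. Where does this saddle point lie between reactant and product? This is a central transition state, and on average the three forming and breaking bonds stand at 40% of their change in bond order at the transition state. For the two new bonds, the bond order of C2-H7 at the transition state, 0.36, and that of C4-S6, 0.38, are about the same.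

Now the hydrogen, caught between its two atoms. At the transition state, O7-H7 and C2-H7 are about equally far along, and along the path O7-H7 and C2-H7 change together. Does the path stop anywhere on the way? The path has a single stage.

Which partner gives the electrons? Partner B has given up 0.16 e of charge at the transition state, and partner A has taken up 0.16 e of charge at the transition state. On the sulfur, the calculation has S6 with a charge of 0.32 e at the reactant end of the path and S6 with a charge of 0.61 e at the transition state.

What does the step cost? Energies are given in free energy (low modes after Grimme, 1 atm) at ωB97M-V/def2-TZVP//B3LYP-D3(BJ)/def2-SVP in the gas phase and a barrier is counted from the complex of the two partners, unless something else is named. The calculation gives a barrier of 18.9 kcal/mol in free energy (low modes after Grimme, 1 atm) above the complex of the two partners at ωB97M-V/def2-TZVP//B3LYP-D3(BJ)/def2-SVP in the gas phase. And what does it take to bend each partner into shape? The 19.8 kcal/mol of electronic energy to distort partner A, the 18.8 kcal/mol of electronic energy to distort partner B and the electronic interaction energy of -30.4 kcal/mol between them add up to the barrier of 8.2 kcal/mol in electronic energy above the separated molecules at B3LYP-D3(BJ)/def2-SVP in the gas phase. Where does the step end? In the calculation, it closes with a -19.4 kcal/mol reaction energy in free energy (low modes after Grimme, 1 atm) between the minima at the two ends of the path at ωB97M-V/def2-TZVP//B3LYP-D3(BJ)/def2-SVP in the gas phase.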